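`CC(C)(C)[n:9]1[n:1][cH:4][n:3][n:8]1`

N9 carries the tert-butyl group, and its ring neighbours are N1 and N8. C4 carries one hydrogen and sits between N1 and N3. N3 and N8 are bonded to each other and carry no substituent. The ring has five atoms.

As drawn: `CC(C)(C)[n:9]1[n:1][cH:4][n:3][n:8]1>>CC(C)(C)[N-:9][N+:1]#[CH:4].[N:3]#[N:8]`.

The step drawn here, read from left to right, is a loss of dinitrogen from a 2-substituted tetrazole to a nitrile imine.

Reading left to right, C4-N3 breaks and N9-N8 breaks, so N3 and N8 leave as dinitrogen while N9, N1 and C4 stay joined in the other fragment. In that fragment N1 is drawn triple-bonded to C4, with a formal positive charge on N1 and a formal negative charge on N9. The tert-butyl group stays on N9.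

The forecaster reasoned that breaking the ring would cost its delocalisation energy and two sigma bonds. It expected the two new triple bonds to pay that back only in part. The forecaster argued that C4 would lack a substituent to stabilise the emerging nitrile imine, and it guessed a barrier from these costs. The forecaster reasoned that N9-N8 would be the weaker of the two breaking bonds. It expected N9-N8 to change earlier, and it expected C4-N3 to keep partial bonding until the dinitrogen unit had nearly formed. The forecaster judged the overall energy change to be modestly uphill, so it expected a central transition state. The forecaster reasoned that both bonds would lengthen within one barrier region, and it judged an intermediate implausible, so it expected a single stage.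

Here the level is B3LYP-D3(BJ)/def2-SVP in the gas phase, energies are told in electronic energy and a barrier is measured from the minimum at the reactant end of the path, save where something else is named. The charges are IAO charges and the bond orders are of Wiberg's kind, in the IAO basis.

Watch N9-N8 and C4-N3 on the climb: 51% of the way along the stretch of the path in which the bonds change, the electronic energy at B3LYP-D3(BJ)/def2-SVP in the gas phase lies 41.1 kcal/mol above the minimum at the reactant end of the path; C4-N3 measures 1.56 Å (bond order 0.88), N9-N8 measures 2.15 Å (0.45).

How are the two breaking bonds timed against each other? The blind forecast that N9-N8 would change before C4-N3 along the path holds: along the path N9-N8 changes before C4-N3. N9-N8 reaches half of its change at 32% of the stretch of the path in which the bonds change; C4-N3 reaches half of its change at 57% of that stretch.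

In how many stages does the change come? The blind forecast that the path would run in one stage holds: along the path the bonds change in one stage.

Where does the transition state lie? The transition state lies at 64% of the stretch of the path in which the bonds change. The blind forecast that the transition state would be central does not hold: the two breaking bonds have made 70% of their change in bond order at the transition state, on average: by that measure (under 40% early, over 60% late) it is late; where it lies on the way, in per cent of the stretch, is another measure.

How high is the saddle point? The calculation gives a barrier of 52.2 kcal/mol above the minimum at the reactant end of the path, in electronic energy at ωB97M-V/def2-TZVP//B3LYP-D3(BJ)/def2-SVP in the gas phase. The path's own figure is a barrier of 45.5 kcal/mol above the minimum at the reactant end of the path, in electronic energy at B3LYP-D3(BJ)/def2-SVP in the gas phase. The blind forecast of 37.0 kcal/mol for the barrier in electronic energy above the minimum at the reactant end of the path at B3LYP-D3(BJ)/def2-SVP in the gas phase turned out 8.5 kcal/mol too low.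

Back to C4-N3 and N9-N8 once more: 100% of the way along the stretch of the path in which the bonds change, the electronic energy at B3LYP-D3(BJ)/def2-SVP in the gas phase lies 31.8 kcal/mol above the minimum at the reactant end of the path; C4-N3 measures 2.45 Å (bond order 0.08), N9-N8 measures 2.47 Å (0.07). The point at 100% of that stretch is not the path's end: its energy stands 8.1 kcal/mol above the minimum at the product end of the path. The step has a reaction energy that comes to 23.7 kcal/mol between the minima at the two ends of the path, in electronic energy at B3LYP-D3(BJ)/def2-SVP in the gas phase.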